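How close did a forecast from the bare structures come to the barrier and the transition state of this step?

Let us take this slowly, and start with what the forecaster could see and what it could not. It saw the structures and the bonds that change, and it saw no number of the calculation. The step as drawn is `[CH:6]#[N+:1][NH-:8].c1ccc(C[C:5]#[CH:2])nc1>>c1ccc(C[c:5]2[nH:8][n:1][cH:6][cH:2]2)nc1`. As drawn, from left to right, this step is a 1,3-dipolar cycloaddition of a nitrile imine to an alkyne. Partner A is `[CH:6]#[N+:1][NH-:8]`, which bears N1, C6 and N8, and partner B is `[CH:2]#[C:5]Cc1ccccn1`, which bears C2 and C5.

Look at the drawing before any talk of energy. In partner A, C6 is triple-bonded to N1, which carries the positive charge, and N8 next to it carries the negative charge. In partner B, C2 is the terminal carbon of the triple bond and carries its hydrogen, while C5 is the inner carbon, joined to the methylene group that links it to the pyridine ring. Two bonds form, C6-C2 and N8-C5. They close a ring of five atoms in the product.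

The forecaster reasoned that this small dipole should be highly reactive. It judged that the pyridylmethyl group would leave the triple bond nearly unchanged, and it guessed a barrier from those two points. The forecaster expected C6-C2 to be the shorter of the two forming bonds at the transition state, because the terminal carbon C2 should be the open site; N8 would have to close onto the substituted carbon C5. The forecaster argued that a strongly exothermic ring closure should give an early transition state. Both forming bonds would still be long there.

Now let us follow the calculation in the same order: the energies, then the two lengths, then the look of the transition state. Here the level is ωB97M-V/def2-TZVP//B3LYP-D3(BJ)/def2-SVP in the gas phase, energies are told in electronic energy and a barrier is measured from the separated molecules, save where something else is named. Over the whole step the calculation gives a reaction energy of -113.4 kcal/mol in electronic energy between the separate, relaxed molecules of the two sides at ωB97M-V/def2-TZVP//B3LYP-D3(BJ)/def2-SVP in the gas phase. Turn to the frontier orbitals of the two partners: the gap from the HOMO of partner B to the LUMO of partner A at B3LYP-D3(BJ)/def2-SVP, 6.3 eV, is larger than the gap from the HOMO of partner A to the LUMO of partner B at B3LYP-D3(BJ)/def2-SVP, 5.6 eV. Distortion and interaction come next. The 11.6 kcal/mol of electronic energy to distort partner A, the 8.6 kcal/mol of electronic energy to distort partner B and the electronic interaction energy of -16.5 kcal/mol between them add up to the barrier of 3.7 kcal/mol in electronic energy above the separated molecules at B3LYP-D3(BJ)/def2-SVP in the gas phase. Then comes the climb itself, with a barrier that comes to 8.9 kcal/mol in electronic energy above the separated molecules at ωB97M-V/def2-TZVP//B3LYP-D3(BJ)/def2-SVP in the gas phase. The blind forecast of 10.0 kcal/mol for the barrier in electronic energy above the separated molecules at ωB97M-V/def2-TZVP//B3LYP-D3(BJ)/def2-SVP in the gas phase was 1.1 kcal/mol too high, which counts as a hit.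

The saddle point is a true one, with a single imaginary frequency of 448i cm-1. The optimised structure has C6-C2 measuring 2.36 Å at the transition state. The forecast of 2.20 Å for C6-C2 was 0.16 Å too short. For the nitrogen end the structure shows N8-C5 measuring 2.33 Å. The forecast of 2.45 Å for N8-C5 was 0.12 Å too long, which counts as a hit. For scale, the path ends with C6-C2 measuring 1.42 Å at the product end of the path and N8-C5 measuring 1.36 Å.

One convention is needed for the remaining numbers: bond orders are Wiberg bond orders in the IAO basis and charges are IAO charges, at B3LYP-D3(BJ)/def2-SVP. Across the two partners the split is a net charge of 0.02 e on partner A at the transition state and a net charge of -0.02 e on partner B at the transition state. Looking at the carbon end of the dipole, the path starts with C6 with a charge of -0.28 e at the reactant end of the path and reaches C6 with a charge of -0.17 e at the transition state. The new bonds appear as C6-C2 with a bond order of 0.25 and N8-C5 with a bond order of 0.22. Around the ring the calculation has N1-N8 with a bond order of 1.51, C6-N1 with a bond order of 2.14 and C2-C5 with a bond order of 2.62. On average the two forming bonds stand at 18% of their change in bond order. The blind forecast that the transition state would be early holds: the saddle point is early.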